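Reading the drawing outward from the atoms that react, a methyl group and a fluorinated benzene ring sit on the carbonyl carbon, while boron and nitrogen each carry three hydrogens: `[BH3-:4][NH3+:1].C[C:9](c1cc(F)cc(F)c1)=[O:2]>>[BH2:4][NH2:1].C[C@@H:9](c1cc(F)cc(F)c1)[OH:2]`. As drawn, from left to right, this step is a transfer of two hydrogens from an amine borane to a carbonyl group.

On the left stand two molecules. The amine borane is `[BH3-:4][NH3+:1]`: B4 and N1 are joined directly, B4 carries a formal negative charge and N1 a formal positive charge. Besides each other, these two atoms bear hydrogens and nothing else, and no carbon group is attached to either. H4 is one of the three hydrogens on B4, and H1 is one of the three on N1.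

The carbonyl partner is `C[C:9](c1cc(F)cc(F)c1)=[O:2]`. Its C9 is double-bonded to O2 and also carries the methyl group and the six-membered ring. That ring has fluorine atoms on the two carbons meta to the ring carbon attached to C9, and hydrogens on the other three. O2 has no other partner.

Two bonds break and two form. B4-H4 breaks and H4-C9 is the new bond at the carbonyl carbon. H1-N1 breaks and H1-O2 is the new bond at the oxygen. C9-O2 drops to a single bond. The bonds to the methyl group and the ring stay as drawn.

New in `C[C@@H:9](c1cc(F)cc(F)c1)[OH:2]` is a hydroxyl group at O2 and a hydrogen at C9, which now bears four different groups and is drawn as one mirror form. New in `[BH2:4][NH2:1]` is the loss of the formal charges, with two hydrogens left on each of B4 and N1.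

Barriers from the separated molecules, in electronic energy, in the gas phase, on geometries optimised at B3LYP-D3(BJ)/def2-SVP. At M06-2X/def2-TZVP this step's barrier is 5.5 kcal/mol, at ωB97M-V/def2-TZVP 7.4 kcal/mol: a move by +1.9 kcal/mol. Of its class 34 steps are computed alike: for them that move has a median of +2.1 kcal/mol, and eight of ten lie between +1.7 kcal/mol and +2.3 kcal/mol: this step lies inside that span. What to allow for on a next step of this class computed alike: 0.4 kcal/mol around the barrier at M06-2X/def2-TZVP with the class's median added, as in eight of ten or more of these steps. On this step itself 5.5 kcal/mol with the median added gives 7.6 kcal/mol, 0.2 kcal/mol from the 7.4 kcal/mol at ωB97M-V/def2-TZVP: within that allowance.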